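Let us put the step on the board: `Clc1cccc([C:9]#[N+:5][O-:7])c1.C/[CH:8]=[CH:1]\C=O>>C[C@H:8]1[C:9](c2cccc(Cl)c2)=[N:5][O:7][C@H:1]1C=O`.

We begin with what sits on the reacting atoms. On the left, C9 carries a benzene ring with a chlorine in the meta position, and C9 is joined to N5, which bears the formal positive charge. N5 in turn holds O7, which bears the formal negative charge. In the second molecule, C8 carries a methyl group and its neighbour C1 carries an aldehyde group. Two bonds form, C9-C8 and O7-C1, and they close a five-membered ring with C9, N5, O7, C1 and C8 as its members. C8-C1 drops to a single bond, and C9-N5 is drawn triple on the left and double on the right.

The step drawn here, read from left to right, is a 1,3-dipolar cycloaddition of a nitrile oxide to an alkene.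

The saddle point and the minima on both sides were optimised at B3LYP-D3(BJ)/def2-SVP, and every other level here is a single point on those geometries. In the optimised saddle point the reacting atoms form a ring of five atoms, and the carbonyl group on C1 is s-cis: its oxygen stands on the same side of its bond to C1 as the double bond C8-C1.

How high is this saddle point, and how far does the number differ from level to level? What does the reaction energy come to at each of them?

The setting, unless another is named: electronic energy, B3LYP-D3(BJ)/def2-SVP, the gas phase, with a barrier measured from the separated molecules. On the geometries' own level, the step has a 7.9 kcal/mol barrier above the separated molecules, in electronic energy at B3LYP-D3(BJ)/def2-SVP in the gas phase.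

Now the single points, one functional after the other and one basis set after the other. The opening single point gives a 13.3 kcal/mol barrier above the separated molecules, in electronic energy at M06-2X/6-311+G(d,p)//B3LYP-D3(BJ)/def2-SVP in the gas phase. Its companion brings a 15.5 kcal/mol barrier above the separated molecules, in electronic energy at M06-2X/def2-TZVP//B3LYP-D3(BJ)/def2-SVP in the gas phase. We turn to the second functional and write down an 11.9 kcal/mol barrier above the separated molecules, in electronic energy at ωB97X-D/def2-SVP//B3LYP-D3(BJ)/def2-SVP in the gas phase. The last entry in our column is a 14.6 kcal/mol barrier above the separated molecules, in electronic energy at ωB97X-D/def2-TZVP//B3LYP-D3(BJ)/def2-SVP in the gas phase.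

Next we set the right-hand side of the board against the left. We start from where the geometries were found, with a reaction energy that comes to -37.5 kcal/mol between the separate, relaxed molecules of the two sides, in electronic energy at B3LYP-D3(BJ)/def2-SVP in the gas phase. The single points on the same structures bring a reaction energy that comes to -45.8 kcal/mol between the separate, relaxed molecules of the two sides, in electronic energy at M06-2X/6-311+G(d,p)//B3LYP-D3(BJ)/def2-SVP in the gas phase, and then a reaction energy that comes to -43.1 kcal/mol between the separate, relaxed molecules of the two sides, in electronic energy at M06-2X/def2-TZVP//B3LYP-D3(BJ)/def2-SVP in the gas phase. For the second functional we note a reaction energy that comes to -45.0 kcal/mol between the separate, relaxed molecules of the two sides, in electronic energy at ωB97X-D/def2-SVP//B3LYP-D3(BJ)/def2-SVP in the gas phase, and then a reaction energy that comes to -41.8 kcal/mol between the separate, relaxed molecules of the two sides, in electronic energy at ωB97X-D/def2-TZVP//B3LYP-D3(BJ)/def2-SVP in the gas phase.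

Back to the barrier, and we take each single point against the geometries' own level, in the same order as before. For the opening entry, going from B3LYP-D3(BJ)/def2-SVP to M06-2X/6-311+G(d,p)//B3LYP-D3(BJ)/def2-SVP, in electronic energy in the gas phase, raises the barrier, counted from the separated molecules, by 5.4 kcal/mol. For its companion, going from B3LYP-D3(BJ)/def2-SVP to M06-2X/def2-TZVP//B3LYP-D3(BJ)/def2-SVP, in electronic energy in the gas phase, raises the barrier, counted from the separated molecules, by 7.6 kcal/mol. With the second functional on the board, going from B3LYP-D3(BJ)/def2-SVP to ωB97X-D/def2-SVP//B3LYP-D3(BJ)/def2-SVP, in electronic energy in the gas phase, raises the barrier, counted from the separated molecules, by 4.0 kcal/mol. And for our last entry, going from B3LYP-D3(BJ)/def2-SVP to ωB97X-D/def2-TZVP//B3LYP-D3(BJ)/def2-SVP, in electronic energy in the gas phase, raises the barrier, counted from the separated molecules, by 6.7 kcal/mol.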